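Student: How high is the barrier when this amino hemiacetal ether splits off dimethyl ether in one four-membered saddle point, and how do the two bonds at the ether oxygen compare there?

Let me set the problem properly. The reaction is `C[O:8][C@H:4](O)[C@@H:2](N)[CH3:3]>>N/[CH:2]=[CH:4]/O.C[O:8][CH3:3]`. Find the barrier of this step, and say how C3-O8 and C4-O8 stand against each other at the transition state. On the convention: energies are given in electronic energy at B3LYP-D3/TZVP in the gas phase, unless something else is named, and a barrier is counted from the reactant as the data set optimised it on its own. The energies are the RGD1 data set's own, at B3LYP-D3/TZVP; the set assigned the saddle point to this reaction with a trained classifier and reports no path followed from it at a DFT level; bond orders and charges are ours, at B3LYP-D3(BJ)/def2-SVP on the data set's geometries.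

Now the solution, beginning with the drawn structures. In the reactant `C[O:8][C@H:4](O)[C@@H:2](N)[CH3:3]`, C2 carries the amino group and the methyl carbon C3, and its neighbour C4 carries the hydroxyl group and the methoxy oxygen O8. The products are `N/[CH:2]=[CH:4]/O` and `C[O:8][CH3:3]`. Setting the two sides next to each other, C2-C3 breaks, C4-O8 breaks and C3-O8 forms. C4-C2 rises to a double bond. The four reacting atoms C3, C2, C4 and O8 make up a ring of four atoms at the saddle point, so the methyl group is handed from carbon to oxygen over one edge of that ring.

What would one say about the height from the structures alone? The forecaster reasoned that a methyl carbon bonding weakly to two atoms at once inside so small a ring should have poor overlap with both. It thought that the amino and hydroxyl groups could give only slight help. The forecaster judged O8 to be a reluctant taker of the methyl group, since it would win one bond only by giving up another. A barrier above the usual pericyclic range was therefore expected.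

The calculation gives a 107.8 kcal/mol barrier in electronic energy at B3LYP-D3/TZVP in the gas phase (above the reactant as the data set optimised it on its own). On the barrier: the blind forecast of 70.0 kcal/mol for the barrier in electronic energy at B3LYP-D3/TZVP in the gas phase (above the reactant as the data set optimised it on its own) lies 37.8 kcal/mol under the calculated value. For the energy balance of the two sides the calculation gives a 33.5 kcal/mol reaction energy in electronic energy at B3LYP-D3/TZVP in the gas phase (between the molecules of the two sides, each as the data set optimised it on its own). The way back has a 74.4 kcal/mol reverse barrier in electronic energy at B3LYP-D3/TZVP in the gas phase (above the separate products, each as the data set optimised it on its own).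

Next, the geometry around the migrating methyl group. The forecaster expected both partial bonds to C3 to be long. It reasoned that the contact to oxygen should be the shorter of the two, because a carbon-oxygen bond is shorter at equilibrium and because it pictured the carbon-carbon cleavage as late.

The calculated saddle point shows 1.95 Å for C3-O8 and 2.51 Å for C2-C3 and 1.70 Å for C4-O8 at the transition state. On the forming bond: the forecast of 2.05 Å for C3-O8 is 0.10 Å longer than the calculated value and counts as a hit. On the breaking carbon-carbon bond: the forecast of 2.15 Å for C2-C3 is 0.36 Å shorter than the calculated value.

The last question is how far each bond has changed at the saddle point, and that needs bond orders. A word on what these mean: the bond orders are of Wiberg's kind, in the IAO basis and the charges are IAO charges, at B3LYP-D3(BJ)/def2-SVP on the data set's geometries. The calculation finds a C3-O8 bond order of 0.46 at the transition state, a C2-C3 bond order of 0.40 and a C4-O8 bond order of 0.55. For the fourth edge of the ring the calculation finds a C4-C2 bond order of 1.26. As shares of each bond's own change: C3-O8 has made 46% of its change in bond order, and C4-O8 has made 43% of its change in bond order. For the carbon-carbon bond, C2-C3 has made 61% of its change in bond order. On the two bonds at O8: C3-O8 and C4-O8 are about equally far along at the transition state. On the saddle point as a whole: on average the three forming and breaking bonds stand at 50% of their change in bond order at the transition state, and this is a central transition state.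

The answer: a barrier of 107.8 kcal/mol in electronic energy at B3LYP-D3/TZVP in the gas phase (above the reactant as the data set optimised it on its own); C3-O8 and C4-O8 equally far along at the transition state.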